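The bonds to be made and broken, read from `[H]/[N:2]=[C:1]1\CC(N)[C:9](O)([OH:7])[CH:4]1N>>NC(C/[C:1]([NH2:2])=[CH:4]\N)[C:9](O)=[O:7]`, are these: N2-H7 forms, O7-H7 breaks and C9-C4 breaks. The steps of its class are taken from two public data sets and computed anew: those in which the same pattern of bonds between the same elements forms, breaks and changes in order.

The reactant is a ring of five carbons: C1, C4, C9, a carbon bearing an amino group, and a methylene carbon that links that carbon back to C1. C1 carries a double bond to N2, and N2 bears one hydrogen, so this corner of the ring is an imine. C4 is bonded to C1 and C9 and bears one hydrogen and an amino group. C9 carries two hydroxyl groups, which makes it a hydrate carbon, and H7 is the hydrogen of the hydroxyl group on O7. The second hydroxyl group on C9 appears in none of the bond changes, and the same goes for the amino groups on C4 and on the ring carbon beside C9.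

In this one step, H7 is handed from O7 to N2. C9-C4 is a ring bond, so its loss opens the ring of five carbons. C9-O7 rises to a double bond, C1-C4 rises to a double bond, and C1-N2 drops to a single bond. At the saddle point, N2, H7, O7, C9, C4 and C1 form a ring of six atoms.

The product, `N/[CH:4]=[C:1](/[NH2:2])CC(N)[C:9](=[O:7])O`, is an open chain with two new groups. C9 is now the carbon of a carboxylic acid, and C1 now bears an amino group built on N2 and a double bond to C4.

Gas phase, electronic energies, barriers from the minimum at the reactant end of the path; the geometries come from B3LYP-D3(BJ)/def2-SVP. This step's barrier reads 42.7 kcal/mol at M06-2X/def2-TZVP and 43.3 kcal/mol at ωB97M-V/def2-TZVP, a move by +0.6 kcal/mol. That move has a median of +0.5 kcal/mol in its class (31 steps computed alike) and runs from -0.1 kcal/mol to +1.4 kcal/mol in eight of ten: this step lies inside that span. The class's median move, +0.5 kcal/mol, is small: what counts on a next step of this class computed alike is the allowance: the barrier at M06-2X/def2-TZVP with the median added came within 0.9 kcal/mol of the barrier at ωB97M-V/def2-TZVP in eight of ten or more of these steps. For this step the sum is 43.2 kcal/mol and the barrier at ωB97M-V/def2-TZVP 43.3 kcal/mol: 0.1 kcal/mol apart, within the allowance; taken as it is, the barrier at M06-2X/def2-TZVP misses that at ωB97M-V/def2-TZVP by 0.6 kcal/mol; this step is one of the 31 steps counted.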